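`Br[C:4]#[N+:7][O-:1].O=C1CCC[CH:5]=[C:8]1F`

Two bonds have to be made here, C4-C5 and O1-C8, and none is broken outright. The partners are `Br[C:4]#[N+:7][O-:1]`, a three-atom chain of oxygen, nitrogen and carbon with a bromine on the carbon end, and `O=C1CCC[CH:5]=[C:8]1F`, a six-membered ring ketone whose double bond C5-C8 carries a fluorine on C8, the carbon next to the carbonyl group. The product is `O=C1CCC[C@@H:5]2[C:4](Br)=[N:7][O:1][C@:8]12F`.

Reading the drawings side by side, the carbon end C4 of the chain joins C5, the ring carbon that still bears a hydrogen. The oxygen end O1 joins C8, the carbon with the fluorine. Within the chain, C4-N7 drops to a double bond. Within the ring ketone, C5-C8 drops to a single bond. The reacting atoms O1, N7, C4, C5 and C8 form a ring of five atoms, and in the product that new ring shares the C5-C8 edge with the old carbocycle.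

That leaves the questions a drawing cannot settle. Where along the path does the transition state lie? How high is it? Do the two new bonds change together or one after the other?

Two conventions come before any number. On the energies, barriers are counted from the complex of the two partners; unless something else is named they are given in electronic energy, in the gas phase, at B3LYP-D3(BJ)/def2-SVP. On the bonds, by bond order is meant the Wiberg bond order in the IAO basis.

Now walk the path from the reactant end, keeping an eye on the two gaps, carbon to carbon and oxygen to carbon, and on the energy beside them. The place to stop is the top of the hill: 23% into the stretch of the path in which the bonds change, the electronic energy at B3LYP-D3(BJ)/def2-SVP in the gas phase stands at 12.5 kcal/mol above the complex of the two partners; C4-C5 is 2.21 Å long (bond order 0.28), O1-C8 is 2.50 Å long (0.14). As for its position, the transition state lies at 23% of the stretch of the path in which the bonds change.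

The height of that point is the number a chemist asks for. From the geometry calculation itself comes a 12.5 kcal/mol barrier in electronic energy above the complex of the two partners at B3LYP-D3(BJ)/def2-SVP in the gas phase. A single-point energy on the same structures gives a 16.5 kcal/mol barrier in electronic energy above the complex of the two partners at ωB97M-V/def2-TZVP//B3LYP-D3(BJ)/def2-SVP in the gas phase.

Past the top, the thing to look at is the oxygen end. How does the gap at the fluorine-bearing carbon stand once the carbon-carbon distance has reached the range of an ordinary single bond? A stop on the product side lets the reader see both gaps at once: 75% into the stretch of the path in which the bonds change, the electronic energy at B3LYP-D3(BJ)/def2-SVP in the gas phase stands at 16.8 kcal/mol below the complex of the two partners; C4-C5 is 1.57 Å long (bond order 0.93), O1-C8 is 1.94 Å long (0.59).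

What remains is the question of sequence between the two new bonds, and the whole path speaks to it: along the path C4-C5 changes before O1-C8.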